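Note to self, start with the bonds: in `C[C@@:9]1(c2ccc(F)cc2)[CH2:8][C:7](=O)[O:4]1>>C[C:9](c1ccc(F)cc1)=[CH2:8].O=[C:7]=[O:4]` the two bonds to break are C8-C7 and C9-O4, while C8-C9 and O4-C7 each rise to a double bond. As drawn, from left to right, this step is a loss of carbon dioxide from a beta-lactone ([2+2] cycloreversion to an alkene).

The reactant is a lactone with a four-membered ring, and the ring atoms are C9, C8, C7 and O4. Going round it: C9 is bonded to C8, C8 to C7, C7 to O4, and O4 back to C9. C7 is the carbonyl carbon, with a double bond to an oxygen outside the ring that bears no label, a single bond to the ring oxygen O4, and a single bond to C8. O4 has only its two ring neighbours, C7 and C9. C8 is a plain methylene between C9 and C7, with two hydrogens and no other group. C9 has no hydrogen: its four neighbours are O4, C8, a methyl group and a phenyl ring with fluorine para to the point of attachment. C9 is also a stereocentre as drawn. The methyl group, the aryl ring and its fluorine stand outside the bonds that change, and no hydrogen moves in this step.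

Two molecules come out of the one ring. The alkene `[CH2:8]=[C:9](C)c1ccc(F)cc1` has a methylene end at C8, and its other alkene carbon, C9, now bears the methyl group and the aryl ring and is no longer a stereocentre. The other product is `O=[C:7]=[O:4]`, where C7 has double bonds to two oxygens and no bond to carbon.

Barriers from the reactant at its lowest located minimum, in electronic energy, in the gas phase, on geometries optimised at B3LYP-D3(BJ)/def2-SVP. -1.1 kcal/mol: by so much this step's barrier moves from B3LYP/def2-SVP, 31.1 kcal/mol, to B3LYP-D3(BJ)/def2-SVP, 30.0 kcal/mol. That move has a median of -0.8 kcal/mol in its class (166 steps computed alike) and runs from -1.3 kcal/mol to -0.5 kcal/mol in eight of ten: this step lies inside that span. A next step of this class computed alike: its barrier at B3LYP/def2-SVP plus the class's median, give or take 0.5 kcal/mol, is what to expect at B3LYP-D3(BJ)/def2-SVP: it held in eight of ten or more of these steps. For this step too the sum came within the allowance: 30.3 kcal/mol, 0.3 kcal/mol from its barrier at B3LYP-D3(BJ)/def2-SVP.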